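A: On seeing the structures, the forecaster thought of a shift of a carbon from nitrogen to oxygen over the nitrogen-oxygen bond that both sides keep. Here is the step as drawn: `C[N@@H+:7]([O-:2])[C@H:3](C)O>>C[NH:7][O:2][CH:3](C)O`.

B: Read me what is on the page.

A: In the reactant `C[C@H:3](O)[N@@H+:7](C)[O-:2]` the nitrogen N7 bears a formal positive charge, a hydrogen, a methyl group, the oxygen O2 with its formal negative charge, and the carbon C3. C3 itself bears a methyl group and a hydroxyl group. In the product `C[NH:7][O:2][CH:3](C)O` there are no formal charges. C3-N7 breaks and C3-O2 forms, and the three reacting atoms make a ring of three at the transition state.

B: How did the forecaster reason toward a barrier?

A: The forecaster reasoned that positive charge would build on C3 as its bond to nitrogen stretched. It thought that the lone pair of the hydroxyl oxygen would stabilise that charge. The forecaster judged the cationic nitrogen to be an excellent leaving group, and it thought of the anionic O2 as a strong internal nucleophile one bond away. Against that, the forecaster argued that the small angles of the three-membered arrangement should make the shift geometrically awkward. It expected the hydroxyl group and the loss of charge separation to take the barrier below that of a plain alkyl migration.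

B: And the geometry?

A: The forecaster pictured C3 bound to both N7 and O2 by long partial bonds, and it expected no full separation of the fragments. It expected the two bonds to be comparably developed, so the transition state should lie central between the two sides.

B: Then the geometry of the calculation.

A: The saddle point has C3-N7 at 2.06 Å and C3-O2 at 2.05 Å at the transition state.

B: What do bond orders add?

A: A word on definitions: bond orders are Wiberg bond orders in the IAO basis and charges are IAO charges, at B3LYP-D3(BJ)/def2-SVP on the data set's geometries. The calculation gives C3-N7 with a bond order of 0.31 at the transition state and C3-O2 with a bond order of 0.28. On how far each has come: C3-N7 has made 64% of its change in bond order, and C3-O2 has made 24% of its change in bond order. At the transition state, C3-O2 is less advanced than C3-N7. For the pair, on average the two forming and breaking bonds stand at 44% of their change in bond order at the transition state.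

B: Is there charge on C3?

A: The calculation gives C3 with a charge of 0.32 e, beside N7 with a charge of -0.17 e and O2 with a charge of -0.66 e.

B: Now the energies. Which convention?

A: For all of them, what follows is electronic energy at B3LYP-D3/TZVP in the gas phase wherever nothing else is named, with each barrier counted from the reactant as the data set optimised it on its own. The RGD1 data set gives the energies, at B3LYP-D3/TZVP; ours, on the set's geometries, are the bond orders and charges, at B3LYP-D3(BJ)/def2-SVP; the set assigned the saddle point to this reaction with a trained classifier, and it reports no path followed from it at a DFT level. The data set lists this step in the opposite direction: the side told here as the reactant is the one that it lists as the product, and the barrier told here is counted from the data set's own energies of the saddle point and of that side.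

B: How high is the barrier?

A: The calculation gives a barrier of 54.9 kcal/mol in electronic energy at B3LYP-D3/TZVP in the gas phase (above the reactant as the data set optimised it on its own).

B: And between the two sides?

A: The calculation gives a -12.1 kcal/mol reaction energy in electronic energy at B3LYP-D3/TZVP in the gas phase (between the molecules of the two sides, each as the data set optimised it on its own). For the way back it gives a reverse barrier in electronic energy at B3LYP-D3/TZVP in the gas phase (above the product as the data set optimised it on its own) that comes to 67.0 kcal/mol.

B: Take the items one by one. The breaking bond?

A: On its length: the blind forecast of 2.10 Å for C3-N7 at the transition state was 0.04 Å too long, which counts as a hit.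

B: The forming bond?

A: On its length: the forecast of 2.00 Å for C3-O2 was 0.05 Å too short, which counts as a hit.

B: The position of the saddle point?

A: On that item: the blind forecast that the transition state would be central holds: the saddle point is central.

B: And the barrier?

A: On the height: the blind forecast of 29.0 kcal/mol for the barrier in electronic energy at B3LYP-D3/TZVP in the gas phase (above the reactant as the data set optimised it on its own) was 25.9 kcal/mol too low.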